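The 2-fluorophenyl member: `C/[C:4](=[CH:1]/[C:2](C(F)(F)F)=[O:9])[O:7][C:3](=O)c1ccccc1F>>C[C:4](/[CH:1]=[C:2](/C(F)(F)F)[O:9][C:3](=O)c1ccccc1F)=[O:7]`. The 2-furyl member: `C/[C:4](=[CH:1]/[C:2](C(F)(F)F)=[O:9])[O:7][C:3](=O)c1ccco1>>C[C:4](/[CH:1]=[C:2](/C(F)(F)F)[O:9][C:3](=O)c1ccco1)=[O:7]`.

The two reactions drawn here belong to one class: read from left to right, each is a 1,5-shift of an acyl group between the two oxygens of an enol ester of a 1,3-dicarbonyl compound.

What stays the same in both: the chain and the atoms that react. C4 carries a methyl group and O7, and a double bond joins it to C1, which bears one hydrogen. C1 is bonded to C2, a ketone carbon with the trifluoromethyl group on it and O9 as its carbonyl oxygen. O7 links C4 to C3, the ester carbon, which has a carbonyl oxygen of its own. In both members the new bond O9-C3 forms and O7-C3 breaks. Around that exchange, C2-C1 rises to a double bond, C4-O7 rises to a double bond, O9-C2 drops to a single bond and C1-C4 drops to a single bond.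

The one change between the members is the group on C3. That atom gains a bond and loses one: the varied group stands directly on a reacting atom. In the 2-fluorophenyl member it is a six-membered carbon ring with a fluorine on the ring carbon beside the point of attachment. In the 2-furyl member it is a five-membered ring of four carbons and one oxygen, attached through the carbon beside the ring oxygen.

Each product is an isomer of its reactant: C4 is now a ketone carbon holding the methyl group, and O9 on C2 carries C3 with its ring.

A gap is called only where it is larger than 1.0 kcal/mol; each structure is optimised at B3LYP-D3(BJ)/def2-SVP, and the harmonic frequencies are computed on it at the same level; the zero of both barriers is the reactant at its lowest located minimum; the level B3LYP-D3(BJ)/def2-SVP and the gas phase apply to every barrier here; the free energies are for 298.15 K, each molecule taken as an ideal gas at 1 atm.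

In electronic energy, the 2-fluorophenyl member has a barrier of 13.8 kcal/mol and the 2-furyl member one of 16.3 kcal/mol: the two lie 2.5 kcal/mol apart, and the 2-fluorophenyl member has the lower barrier.

For the 2-fluorophenyl member the barrier in free energy is 14.0 kcal/mol, for the 2-furyl member it is 16.3 kcal/mol; the gap is 2.3 kcal/mol, and the lower barrier is the 2-fluorophenyl member's.

From electronic energy to free energy the 2-fluorophenyl member's barrier moves by +0.2 kcal/mol and the 2-furyl member's by 0.0 kcal/mol; the gap, the 2-furyl member's barrier less the 2-fluorophenyl member's, goes from +2.5 kcal/mol to +2.3 kcal/mol: a move of 0.2 kcal/mol.

Across 311 counted pairs of 235 reactions in this class, 0.6 kcal/mol is the median size of a barrier's move and 0.4 kcal/mol that of a gap's; eight of ten gaps move by 0.7 kcal/mol or less; counted over the 175 pairs whose gap is called in electronic energy: the same order in free energy in 148, the other order in none, too close to call in 27; this pair is one of those counted.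

As for a further pair of this class, the gap in electronic energy stands for the gap in free energy, give or take 0.7 kcal/mol in eight cases of ten; a single barrier moves further, though by less than twice as much: 0.6 kcal/mol in the median against 0.4 kcal/mol; these numbers are on the change of the kind of energy alone, not on how true the harmonic treatment is.

Here the gap moves by 0.2 kcal/mol, which is within the allowance of 0.7 kcal/mol; the pair's order holds: the 2-fluorophenyl member has the lower barrier in electronic energy and in free energy.

How often such an estimate holds was counted on some computed cases of the class; for further cases it may hold less often.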